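The forecaster could see the drawn structures, the bonds that change, the method and the medium. It could see no energy, no length and no bond order from the calculation. The reactant is `C[C@@H:7]([OH:1])[C@@H:2](O)[CH:4]=O`, and the products are `C/C=C/O` and `O=CO`.

What must happen can be read off the drawing. The hydroxyl oxygen O1 stands on C7, and C7 is joined to C2, which carries a second hydroxyl group and the aldehyde carbon C4. O1-C4 forms. C2-C4 breaks, and C7-O1 breaks. C7-C2 rises to a double bond. The hydrogen on O1 stays where it is, so C4 and O1 leave as the acid while C7 and C2 remain as the enol. With labels the whole change is `C[C@@H:7]([OH:1])[C@@H:2](O)[CH:4]=O>>C/[CH:7]=[CH:2]/O.O=[CH:4][OH:1]`. The reacting atoms O1, C7, C2 and C4 close a ring of four atoms at the transition state.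

How high did the forecaster think the barrier would be? The forecaster reasoned that a ring this small would suit a one-step shift poorly, since the migrating oxygen would have to bridge two carbons at once. It reasoned that the substituents would give some help, with the aldehyde carbon expected to welcome the incoming oxygen. The hydroxyl group on C2 was expected to support the developing double bond, and the methyl group on C7 was expected to steady the carbon that the oxygen leaves. The forecaster concluded that the barrier should still exceed those of related steps through rings of six atoms.

What did it picture at the saddle point? The forecaster expected the breaking carbon-carbon bond to be stretched and the new carbon-oxygen bond to be still long. The forecaster argued that making and breaking would be coupled within the ring, so that all three changes should progress jointly. It therefore expected a central transition state.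

Now to the optimised geometry, beginning with the new bond. The saddle point has O1-C4 at 1.56 Å at the transition state, against O1-C4 at 1.32 Å at the product end of the path. On this distance, the blind forecast of 1.95 Å for O1-C4 at the transition state was 0.39 Å too long.

The carbon-carbon bond comes next. It starts as C2-C4 at 1.52 Å at the reactant end of the path, and the saddle point shows C2-C4 at 1.76 Å at the transition state. The forecast of 2.05 Å for C2-C4 was 0.29 Å too long.

The third bond of the ring is the one that releases the oxygen. The calculation finds C7-O1 at 1.41 Å at the reactant end of the path and then C7-O1 at 2.04 Å at the transition state. The motion across the saddle point belongs to a single imaginary frequency of 631i cm-1; within it, C7-O1 makes up 43% of the stretching of the three forming and breaking bonds in the imaginary mode, and C2-C4 makes up 37% of the stretching of the three forming and breaking bonds in the imaginary mode.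

How far has each bond come? A convention is needed for that: the charges are IAO charges and the bond orders are of Wiberg's kind, in the IAO basis, at B3LYP-D3(BJ)/def2-SVP. By this measure O1-C4 has covered 59% of the way to its product bond order at the transition state, C2-C4 has covered 36% of the way to its product bond order, and C7-O1 has covered 69% of the way to its product bond order. The bond between the two future alkene carbons appears as C7-C2 with a bond order of 1.20. Over the ring as a whole, on average the three forming and breaking bonds stand at 55% of their change in bond order, and the structure has a synchronicity of 0.83 at the transition state. As for the course of the path, along the path the bonds change in one stage.

Where on the path does the saddle point lie? The blind forecast that the transition state would be central holds: the saddle point is central.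

The energy remains. For it, what follows is electronic energy at ωB97M-V/def2-TZVP on geometries from B3LYP-D3(BJ)/def2-SVP in the gas phase wherever nothing else is named, with each barrier counted from the minimum at the reactant end of the path. The two ends of the path are separated by a -3.6 kcal/mol reaction energy in electronic energy between the minima at the two ends of the path at ωB97M-V/def2-TZVP//B3LYP-D3(BJ)/def2-SVP in the gas phase. For the climb, keeping the structures of the saddle point and of the minima on both sides as B3LYP-D3(BJ)/def2-SVP gave them, the barrier in electronic energy above the minimum at the reactant end of the path in the gas phase is 54.6 kcal/mol at B3LYP-D3(BJ)/def2-SVP, 60.0 kcal/mol at M06-2X/def2-TZVP and 57.6 kcal/mol at ωB97M-V/def2-TZVP. Regarding that height, the blind forecast of 68.0 kcal/mol for the barrier in electronic energy above the minimum at the reactant end of the path at ωB97M-V/def2-TZVP//B3LYP-D3(BJ)/def2-SVP in the gas phase was 10.4 kcal/mol too high.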